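I start with the bonds. The reactant is `C[C:1]1(C[C:7](O)=[O:5])C[CH:2]1[NH2:8]` and the product is `[H]/[N:8]=[CH:2]/C[C:1]1(C)C[C:7]1(O)[OH:5]`. C1 and C2 sit in a three-membered ring, and C2 carries the amino group with H8 on N8. C1 also carries a methylene arm that ends in the acid carbon C7, with O5 drawn double-bonded to it. In the product the C1-C2 bond breaks. The C1-C7 bond forms, so a new three-membered ring closes on the other side of C1. The N8-H8 bond breaks and the O5-H8 bond forms. C2-N8 rises to a double bond and C7-O5 drops to a single bond. Two bonds form, two bonds break. Which other reactions change the same bonds?

The class is defined by the bonds that form, break and change their bond order (C1-C7 and O5-H8 form, C1-C2 and N8-H8 break, and C2-N8 and C7-O5 change their bond order), by one reactant molecule and by the RGD1 data set, computed anew at B3LYP-D3(BJ)/def2-SVP; nothing else is shared by rule. The numbers of the class are counted over 47 of the reactions of this class from the RGD1 data set that we have computed anew, each with a path of our own that joins its two ends.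

Good. I take geometry next and leave energies for afterwards. What lengths do these bonds have at the saddle points of the class? For the ring bond that opens I find a 10th-percentile C1-C2 length of 2.14 Å at the transition states of the class and a 90th-percentile C1-C2 length of 2.52 Å. For the new bond to hydrogen there is a 10th-percentile O5-H8 length of 1.07 Å and a 90th-percentile O5-H8 length of 1.73 Å. The old bond to hydrogen has a 90th-percentile N8-H8 length of 1.46 Å.

Now the card's numbers for my case, bond by bond. For the carbon-carbon bond that opens, the class card's estimate of 2.38 Å for C1-C2 at the transition state, made without this reaction, came out 0.01 Å too short. For the one that closes, the class card's estimate of 1.99 Å for C1-C7 at the transition state, made without this reaction, came out 0.12 Å too long. For the hydrogen's new partner, the class card's estimate of 1.57 Å for O5-H8 at the transition state, made without this reaction, came out 0.17 Å too long. For its old partner, the class card's estimate of 1.08 Å for N8-H8 at the transition state, made without this reaction, came out 0.07 Å too short.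

I put the case's own geometry next to that. The reacting atoms form a ring of six atoms at the transition state. The optimised saddle point has lengths of 1.87 Å for C1-C7 and 1.40 Å for O5-H8 and 2.39 Å for C1-C2 and 1.15 Å for N8-H8 at the transition state.

How far has each bond come? To speak of progress I need a measure: the bond orders are of Wiberg's kind, in the IAO basis, at B3LYP-D3(BJ)/def2-SVP. Among the carbon-carbon bonds, C1-C2 is further along than C1-C7 at the transition state. Between the new ring bond and the hydrogen's move, at the transition state, C1-C7 is further along than O5-H8. For the two bonds to H8, at the transition state, N8-H8 and O5-H8 are about equally far along. On the path as a whole, this is a central transition state.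

Now the energies. I fix the convention once: the level is ωB97M-V/def2-TZVP//B3LYP-D3(BJ)/def2-SVP in the gas phase and the energies are given in electronic energy, unless something else is named; a barrier is counted from the minimum at the reactant end of the path. How high do barriers of the class lie? The anchor is a median barrier of the class of 69.4 kcal/mol in electronic energy above the minimum at the reactant end of the path. What does that give for my reaction? Here the class card's estimate of 69.5 kcal/mol for the barrier in electronic energy above the minimum at the reactant end of the path at ωB97M-V/def2-TZVP//B3LYP-D3(BJ)/def2-SVP in the gas phase, made without this reaction, came out 12.4 kcal/mol too high. How good is such a number over the counted reactions? The count gives a mean absolute error of 12.1 kcal/mol for the card's own estimate of the barrier in electronic energy (the median of the other members), each member left out in turn. Last, the case itself. Across the step the calculation finds a reaction energy of 25.8 kcal/mol in electronic energy between the minima at the two ends of the path at ωB97M-V/def2-TZVP//B3LYP-D3(BJ)/def2-SVP in the gas phase. The climb to the saddle point comes out as a 57.1 kcal/mol barrier in electronic energy above the minimum at the reactant end of the path at ωB97M-V/def2-TZVP//B3LYP-D3(BJ)/def2-SVP in the gas phase.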